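`COC/[CH:4]=[CH:2]/[CH2:6][N:7]=[N+:8]=[N-:5]`

The bonds to look at are N5-C4 and N7-C6 in `COC/[CH:4]=[CH:2]/[CH2:6][N:7]=[N+:8]=[N-:5]>>COC[C@H:4]([CH:2]=[CH2:6])[N:5]=[N+:8]=[N-:7]`. The step drawn here, read from left to right, is a [3,3]-sigmatropic shift of an allylic azide (Winstein rearrangement). The reactant is an open chain. Its azide is bonded through N7 to the methylene carbon C6, C6 is joined to C2, C2 carries a trans double bond to C4, and C4 bears a methoxymethyl group. N5 is the free end of this azide and has the negative charge as drawn. The product is a branched isomer of the reactant. N5-C4 is the new bond, and N7-C6 breaks, which leaves N7 as the free end of the azide with the negative charge. C2-C4 drops to a single bond, and C6-C2 rises to a double bond, with C6 as a terminal methylene of a vinyl group. C4 then carries that vinyl group, the azide, the methoxymethyl group and a hydrogen, and it is a stereocentre drawn with one defined configuration. The geometries come from B3LYP-D3(BJ)/def2-SVP and stay the same at both levels; each reaction energy is taken between the reactant and the product, each at its lowest located minimum; all energies are electronic energies in the gas phase. This step's reaction energy reads 0.1 kcal/mol at B3LYP-D3(BJ)/def2-SVP and 0.2 kcal/mol at ωB97M-V/def2-TZVP: a shift of +0.1 kcal/mol. Over 108 counted steps of this class, the median shift is -1.6 kcal/mol and eight of ten fall between -2.5 kcal/mol and -0.5 kcal/mol; this step, one of those counted, lies over that span. With a further step of this class in hand, take 1.6 kcal/mol off the value at B3LYP-D3(BJ)/def2-SVP, and the result estimates its reaction energy at ωB97M-V/def2-TZVP, with a margin of 1.1 kcal/mol, as far as that span reaches from the median; it is the shift's spread that the margin measures: how near either level comes to the true value is another matter. This step by the rule: 0.1 kcal/mol less 1.6 kcal/mol comes to -1.5 kcal/mol, against 0.2 kcal/mol at ωB97M-V/def2-TZVP; the difference, 1.7 kcal/mol, is outside the margin.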